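In `CC=[C:9]=[O:1].CC[C:7](C)=[C:6]=O>>C/C=[C:9]1\[O:1][C:6](=O)[C@@:7]1(C)CC`, each ketene carries its substituents on the carbon next to its central carbon: a methyl group and a hydrogen on the unlabelled end of one ketene, a methyl group and an ethyl group on C7 of the other. As drawn, from left to right, this step is a [2+2] cycloaddition of two ketenes to a 4-alkylidene beta-lactone (the diketene type).

Which atoms of `CC=[C:9]=[O:1]` take part? The central carbon C9 is double-bonded to O1 on one side and, on the other, to the carbon that bears the methyl group and the hydrogen. C9 and O1 are the reacting atoms here. The unlabelled carbon forms no new bond, and its double bond to C9 stays in place.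

Which atoms of `CC[C:7](C)=[C:6]=O` take part? C6 is the central carbon, double-bonded to C7 and to an oxygen that carries no label. C7 bears the methyl group and the ethyl group and carries no hydrogen. C6 and C7 are the reacting atoms of this molecule.

Which bonds change? Two bonds form, each between the two molecules. C7-C9 joins C7 to the central carbon of the other ketene, and C6-O1 joins the central carbon C6 to the oxygen of the other ketene. C7-C6 drops to a single bond, and C9-O1 drops to a single bond.

What is new in `C/C=[C:9]1\[O:1][C:6](=O)[C@@:7]1(C)CC`? A four-membered ring of C9, O1, C6 and C7 is new. C9 now bears the exocyclic double bond, drawn with a defined geometry, and C6 bears the carbonyl oxygen. C7 is now a quaternary stereocentre, with its configuration defined as drawn.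

Geometries from B3LYP-D3(BJ)/def2-SVP; on them electronic energies in the gas phase, barriers from the separated molecules. From B3LYP-D3(BJ)/def2-SVP to ωB97M-V/def2-TZVP this step's barrier goes from 14.9 kcal/mol to 16.0 kcal/mol: by +1.1 kcal/mol. Among the 266 steps of its class computed alike the median move is +2.4 kcal/mol; between +0.7 kcal/mol and +3.4 kcal/mol lie eight of ten: this step lies inside that span. A next step of this class computed alike: its barrier at B3LYP-D3(BJ)/def2-SVP plus the class's median, give or take 1.7 kcal/mol, is what to expect at ωB97M-V/def2-TZVP: it held in eight of ten or more of these steps. On this step itself 14.9 kcal/mol with the median added gives 17.3 kcal/mol, 1.3 kcal/mol from the 16.0 kcal/mol at ωB97M-V/def2-TZVP: within that allowance.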